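Begin at the reactant end of the path, before any bond has started to change. You have two separate molecules in front of you, and the whole step as drawn is `c1ccc([C:5]#[N+:4][CH2-:7])cc1.FC(F)(F)[C:3]#[CH:6]>>FC(F)(F)[C:3]1=[CH:6][C:5](c2ccccc2)=[N:4][CH2:7]1`. As drawn, from left to right, this step is a 1,3-dipolar cycloaddition of a nitrile ylide to an alkyne.

Take the partners one at a time. What is `[CH2-:7][N+:4]#[C:5]c1ccccc1`? It is the nitrile ylide, and its reacting part is a chain of three atoms: C5, N4 and C7. The carbon and the nitrogen at one end of that chain share a triple bond as drawn. N4 stands in the middle and carries a formal positive charge, and C7 is a methylene end with a formal negative charge. What sits on these atoms? C5 bears a phenyl group, C7 bears two hydrogens, and N4 bears nothing beyond its two neighbours in the chain.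

Now the other partner. What is `[CH:6]#[C:3]C(F)(F)F`? It is the alkyne, with C3 and C6 as its two triply bonded carbons. C3 bears the trifluoromethyl group, and C6 bears a hydrogen. So the two ends of the triple bond carry different groups, and so do the two ends of the ylide chain.

Which bonds have to form? There are two. C5-C6 forms, and it joins the carbon with the phenyl group to the alkyne carbon with the hydrogen. C7-C3 forms, and it joins the methylene end to the alkyne carbon with the trifluoromethyl group. No bond breaks in this step. C6-C3 is a triple bond in the alkyne and a double bond in the product, and C5-N4, as drawn, likewise goes from a triple bond to a double bond.

What do you have at the far end of the path? The product is `FC(F)(F)[C:3]1=[CH:6][C:5](c2ccccc2)=[N:4][CH2:7]1`, a ring of five atoms: C3, C6, C5, N4 and C7. The phenyl group is still on C5, the trifluoromethyl group is still on C3, and the hydrogen is still on C6. C7 is a methylene group between N4 and C3. Neither N4 nor C7 carries a formal charge in the product.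

Counted from the complex of the two partners, the energies are electronic, at B3LYP-D3(BJ)/def2-SVP in the gas phase; how far a bond has come is measured by the share made of its change in Wiberg bond order from end to end of the path. This step's barrier is 4.2 kcal/mol and its reaction energy -95.3 kcal/mol. The saddle point in numbers: C5-C6 2.51 Å (bond order 0.19) and C7-C3 2.56 Å (bond order 0.16). At the saddle point the two forming bonds have come 15% of their way on the mean; its class, 46 steps computed alike, has a median of 16%, with eight of ten from 14% to 20%: this step lies at the lower edge of that span. Up to a reaction energy of -91.5 kcal/mol, their median, these steps make up the more downhill half, with saddle points at a median of 16%; the other half at 17%: in this class the two halves do not part clearly; this step is of the more downhill half. Over 87 classes computed alike the classes' saddle points lie at a median of 27% in the most downhill third of the classes, by their median reaction energies (-107.9 kcal/mol to -31.5 kcal/mol), of 39% in the middle third and of 51% in the third at the uphill end (-9.5 kcal/mol to +39.7 kcal/mol); this step's class, at -91.5 kcal/mol, stands in the first third; for related steps textbooks know this direction, the more downhill the earlier the saddle point, as the Hammond postulate.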